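`Cl[C:1]#[N+:3][O-:9].CC[C:5](C)=[CH2:2]`

Which bonds among C1, C2, C5 and O9 have to be made, and which have to be broken, in `Cl[C:1]#[N+:3][O-:9].CC[C:5](C)=[CH2:2]>>CC[C@:5]1(C)[O:9][N:3]=[C:1](Cl)[CH2:2]1`?

The step drawn here, read from left to right, is a 1,3-dipolar cycloaddition of a nitrile oxide to an alkene.

What does each molecule bring? The nitrile oxide `[O-:9][N+:3]#[C:1]Cl` carries a chlorine on C1; C1 is joined to N3 and N3 to O9, with a formal positive charge on N3 and a formal negative charge on O9. The alkene `[CH2:2]=[C:5](C)CC` has a methylene end, C2, and its other alkene carbon, C5, bears a methyl and an ethyl group.

What changes? Two bonds form, C1-C2 and O9-C5. C2-C5 drops to a single bond, and C1-N3, drawn triple in the nitrile oxide, is drawn double in the product.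

What results? The product `CC[C@@:5]1(C)[CH2:2][C:1](Cl)=[N:3][O:9]1` is a five-membered ring of C5, O9, N3, C1 and C2, and it carries no formal charges.

The level is B3LYP-D3(BJ)/def2-SVP throughout, and the kind of energy is electronic; a barrier is counted from the separated molecules; the geometries are those optimised in the gas phase, and a solvent model enters by single-point energies on them.

For this step the calculation gives a barrier of 3.5 kcal/mol in the gas phase and of 5.2 kcal/mol in a conductor-like polarizable continuum model of acetonitrile: the change of medium shifts the barrier by +1.7 kcal/mol.

Taking the 1,540 counted steps of the class together, the barrier shifts by a median of +1.6 kcal/mol, in eight of ten steps by +0.8 kcal/mol to +3.0 kcal/mol; this step belongs to those counted and lies within that span.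

Should a further step of the class come up, its barrier in the gas phase plus 1.6 kcal/mol stands for the one in the conductor-like model of acetonitrile; the margin that goes with the estimate is 1.4 kcal/mol, the farthest that the span runs from its median; what the margin covers is the shift's spread among the counted steps, not a model's error; with 1.4 kcal/mol of margin on 1.6 kcal/mol, eight cases of ten share the sign of the shift, while its size runs from +0.8 kcal/mol to +3.0 kcal/mol.

This step's barrier by the rule is 3.5 kcal/mol plus 1.6 kcal/mol, which is 5.1 kcal/mol, while the conductor-like model of acetonitrile gives 5.2 kcal/mol, a distance of 0.1 kcal/mol, inside the margin; with nothing added the gap would be 1.7 kcal/mol.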